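In `C[C@:4]1([CH:1]=O)[CH:6]=[CH:8][CH:7]=[C:3]1C=O>>C[C:4]1=[C:3](C=O)[CH:7]=[CH:8][C@@H:6]1[CH:1]=O` the bond to make is C1-C6 and the bond to break is C1-C4. C1 is the carbon of a formyl group, with its oxygen and its hydrogen, and that whole group changes its seat on the ring. The ring has five carbon atoms. Going round it from C4, the atoms are C6, C8, C7 and C3, and back to C4. On the left C4 carries C1 and a methyl group, and C6 carries a hydrogen. On the right C6 carries C1 and that same hydrogen, and C4 keeps the methyl group. C3 carries the second formyl group on both sides, so that group is a bystander in the drawing. Each side is drawn with one stereocentre: C4 on the left, C6 on the right.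

The double bonds have to shift as well. C6-C8 drops to a single bond and C7-C3 drops to a single bond. C4-C3 rises to a double bond and C8-C7 rises to a double bond. C4 thus goes from four neighbours to three, and C6 from three to four. The step drawn here, read from left to right, is a [1,5]-sigmatropic shift of an acyl group around a cyclopentadiene ring.

The one atom to watch is C1, joined to C4 on the left and to C6 on the right. Energies are given in electronic energy at B3LYP-D3(BJ)/def2-SVP in the gas phase, unless something else is named, and a barrier is counted from the minimum at the reactant end of the path. Bond orders are Wiberg bond orders in the IAO basis.

Look at C1 between C6 and C4: at 24% of the stretch of the path in which the bonds change the electronic energy at B3LYP-D3(BJ)/def2-SVP in the gas phase is 7.4 kcal/mol above the minimum at the reactant end of the path, with C1-C6 at 2.13 Å (bond order 0.14), C1-C4 at 1.64 Å (0.77).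

Where does the transition state lie? The transition state comes at 45% of the stretch of the path in which the bonds change. What do C1-C6 and C1-C4 look like there? At 45% of the stretch of the path in which the bonds change the electronic energy at B3LYP-D3(BJ)/def2-SVP in the gas phase is 14.5 kcal/mol above the minimum at the reactant end of the path, with C1-C6 at 1.89 Å (bond order 0.44), C1-C4 at 1.91 Å (0.40).

How high is the barrier to reach it? The calculation gives a 14.5 kcal/mol barrier in electronic energy above the minimum at the reactant end of the path at B3LYP-D3(BJ)/def2-SVP in the gas phase. Beside it stands a 15.0 kcal/mol barrier in electronic energy above the minimum at the reactant end of the path at ωB97M-V/def2-TZVP//B3LYP-D3(BJ)/def2-SVP in the gas phase.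

How far has the pair C1-C6 and C1-C4 come at the transition state? The two forming and breaking bonds have made 52% of their change in bond order at the transition state, on average: by that measure (under 40% early, over 60% late) it is central; where it lies on the way, in per cent of the stretch, is another measure. The path has a single stage.

Back at C1, take C1-C6 and C1-C4 once more: at 100% of the stretch of the path in which the bonds change the electronic energy at B3LYP-D3(BJ)/def2-SVP in the gas phase is 3.8 kcal/mol above the minimum at the reactant end of the path, with C1-C6 at 1.57 Å (bond order 0.87), C1-C4 at 2.28 Å (0.08). The point at 100% of that stretch is not the path's end: its energy stands 2.0 kcal/mol above the minimum at the product end of the path. The step has a 1.8 kcal/mol reaction energy in electronic energy between the minima at the two ends of the path at B3LYP-D3(BJ)/def2-SVP in the gas phase.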